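What is certain at the reactant end of the path is only what the drawing shows. The reactant `CC[C@H:8]([C:1](C)=[O:7])[Si:3](C)(C)C` is a ketone whose neighbouring carbon, C8, carries an ethyl group, a hydrogen and a trimethylsilyl group. The silicon, Si3, is bonded to C8; C8 is bonded to the carbonyl carbon C1; C1 is doubly bonded to O7 and also holds a methyl group. The product `CC/[CH:8]=[C:1](\C)[O:7][Si:3](C)(C)C` has the same atoms, but the silicon now sits on oxygen.

Comparing the two drawings gives the list of changes. Si3-O7 forms. Si3-C8 breaks. C8-C1 rises to a double bond, and C1-O7 drops to a single bond. The silyl group moves from carbon to oxygen across C1.

The drawings leave several things open. How far is silicon from each of its two partners at a given place on the way? Where on the way does the transition state lie? Do the two bonds to silicon change one after the other, or side by side? How high is the climb?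

Nothing here can be answered until the terms are fixed, and there are two of them. For the energies: unless something else is named, an energy here is an electronic energy at B3LYP-D3(BJ)/def2-SVP in the gas phase, and a barrier is counted from the minimum at the reactant end of the path. For the bonding measures: the bond orders are of Wiberg's kind, in the IAO basis and the charges are IAO charges.

Now the walk can start. The thing to look at in the molecule is silicon and its two contacts, the carbon it holds and the oxygen it is to reach. The computed path shows that at 25% of the stretch of the path in which the bonds change the electronic energy at B3LYP-D3(BJ)/def2-SVP in the gas phase is 22.1 kcal/mol above the minimum at the reactant end of the path, with Si3-O7 at 2.25 Å (bond order 0.17), Si3-C8 at 2.07 Å (0.67).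

The next thing a sceptic wants is the place where each of these two bonds is midway through its own change. In the calculation, Si3-C8 is half changed at 48% of the stretch of the path in which the bonds change, and Si3-O7 is half changed at 50% of that stretch.

Where does the top of the path stand relative to those marks? According to the computed profile, the transition state comes at 51% of that stretch. What does silicon look like there, between carbon and oxygen? The optimised saddle point answers with lengths and bond orders: at 51% of the stretch of the path in which the bonds change the electronic energy at B3LYP-D3(BJ)/def2-SVP in the gas phase is 31.1 kcal/mol above the minimum at the reactant end of the path, with Si3-O7 at 1.98 Å (bond order 0.40), Si3-C8 at 2.28 Å (0.36).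

Which of the two bonds has come further at that place? On this, at the transition state, Si3-C8 and Si3-O7 are about equally far along. Is the saddle point nearer to one end of the path? Here judged by how far the bond changes have come, the transition state is central. Is there any pause or second phase along the way? On the profile as a whole, the path has a single stage.

That leaves the height. The climb comes out as a 31.1 kcal/mol barrier in electronic energy above the minimum at the reactant end of the path at B3LYP-D3(BJ)/def2-SVP in the gas phase. How much weight can one method bear? A second treatment on the same geometries yields a 27.8 kcal/mol barrier in electronic energy above the minimum at the reactant end of the path at ωB97M-V/def2-TZVP//B3LYP-D3(BJ)/def2-SVP in the gas phase.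

One place remains to be inspected, the far end of the stretch. What to look at there is again silicon: its distance to the carbon it started on, and its distance to the oxygen. At that end, at 99% of the stretch of the path in which the bonds change the electronic energy at B3LYP-D3(BJ)/def2-SVP in the gas phase is 11.4 kcal/mol above the minimum at the reactant end of the path, with Si3-O7 at 1.75 Å (bond order 0.70), Si3-C8 at 2.78 Å (0.03).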